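Exam question: for the step `C/[N+:6]([CH2-:2])=[CH:1]\C.C[CH:4]=[CH2:3]>>C[N:6]1[CH2:2][CH2:3][C@@H:4](C)[C@H:1]1C`, follow the reaction from the structures to the ring, and state where the transition state lies and how high the barrier is.

The answer starts at the reacting atoms. In `C/[N+:6]([CH2-:2])=[CH:1]\C`, N6 carries a methyl group and a formal positive charge. C2 is a methylene end with a formal negative charge, joined to N6 by a single bond. C1 is joined to N6 by a double bond and carries a methyl group and one hydrogen. In `C[CH:4]=[CH2:3]`, the double bond joins C3, a methylene end, to C4, which carries a methyl group and one hydrogen. As drawn, from left to right, this step is a 1,3-dipolar cycloaddition of an azomethine ylide to an alkene.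

Read from the drawing, two bonds form: C1-C4 joins the carbons that bear a methyl group in each partner, and C2-C3 joins the two methylene ends. They close a ring of five atoms, N6, C2, C3, C4 and C1, in `C[N:6]1[CH2:2][CH2:3][C@@H:4](C)[C@H:1]1C`. C1-N6 drops to a single bond. C4-C3 drops to a single bond. C2-N6 is drawn single on both sides. The formal charges on N6 and C2 are gone in the drawn ring, where N6, C1 and C4 each keep their methyl group. The transition state treated here is the endo one, with the methyl group on the alkene as the reference group.

What is open is this: where on the path does the transition state lie, and how high is the barrier? Throughout, energies are given in electronic energy at B3LYP-D3(BJ)/def2-SVP in the gas phase and a barrier is counted from the complex of the two partners, unless something else is named, and the bond orders are of Wiberg's kind, in the IAO basis.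

Where, then, does the transition state lie? The transition state is reached at 25% of the stretch of the path in which the bonds change. The atoms to watch there are C1 with C4 and C2 with C3. 25% into the stretch of the path in which the bonds change, the electronic energy at B3LYP-D3(BJ)/def2-SVP in the gas phase stands at 1.5 kcal/mol above the complex of the two partners; C1-C4 is 2.56 Å long (bond order 0.22), C2-C3 is 2.49 Å long (0.25).

How high is the barrier? The calculation gives a barrier that comes to 1.5 kcal/mol in electronic energy above the complex of the two partners at B3LYP-D3(BJ)/def2-SVP in the gas phase. Next to it stands a barrier that comes to 2.7 kcal/mol in electronic energy above the complex of the two partners at ωB97M-V/def2-TZVP//B3LYP-D3(BJ)/def2-SVP in the gas phase.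

How far have the bonds changed at this saddle point? Judged by how far the bond changes have come at the transition state, 19% on average (under 40% early, over 60% late), the transition state is early; the per cent of the stretch says where it lies on the way, which is another measure. The path runs in one stage.

Then C1 with C4 and C2 with C3 are the atoms to watch again. 74% into the stretch of the path in which the bonds change, the electronic energy at B3LYP-D3(BJ)/def2-SVP in the gas phase stands at 22.9 kcal/mol below the complex of the two partners; C1-C4 is 2.05 Å long (bond order 0.73), C2-C3 is 1.90 Å long (0.82).

From the point at 74% of that stretch the energy has 37.6 kcal/mol yet to fall to the minimum at the product end of the path. The step has a -60.5 kcal/mol reaction energy in electronic energy between the minima at the two ends of the path at B3LYP-D3(BJ)/def2-SVP in the gas phase.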